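In `[CH2:1]=[NH+:2][CH2-:8].CC(=O)c1ccc([C:9]#[C:7]C)cc1>>CC(=O)c1ccc([C:9]2=[C:7](C)[CH2:1][NH:2][CH2:8]2)cc1`, the ylide carbons C1 and C8 each carry two hydrogens and no other substituent, and the nitrogen between them, N2, carries one hydrogen. On the alkyne, C7 bears a methyl group and C9 bears a benzene ring, whose acetyl group stands para to C9. As drawn, from left to right, this step is a 1,3-dipolar cycloaddition of an azomethine ylide to an alkyne. The ylide is an open chain of three atoms: C1 is double-bonded to N2, which holds the formal positive charge, and N2 is single-bonded to C8, which holds the formal negative charge. Two bonds form, each from a ylide carbon to an alkyne carbon. C1-C7 joins the neutral methylene end to the methyl-bearing carbon, and C8-C9 joins the carbanionic methylene end to the aryl-bearing carbon. C1-N2 drops to a single bond, and C7-C9 drops to a double bond. The product holds a new five-membered ring made of C1, N2, C8, C9 and C7, with one nitrogen and a carbon-carbon double bond between C7 and C9. N2 is now a neutral amine nitrogen that keeps its hydrogen, and C1 and C8 are ring methylene groups. On geometries from B3LYP-D3(BJ)/def2-SVP throughout: electronic energies in the gas phase, with barriers from the complex of the two partners. This step's barrier reads 3.3 kcal/mol at B3LYP-D3(BJ)/def2-SVP and 4.1 kcal/mol at B3LYP-D3(BJ)/def2-TZVP, a move by +0.8 kcal/mol. That move has a median of +0.7 kcal/mol in its class (37 steps computed alike) and runs from +0.2 kcal/mol to +1.1 kcal/mol in eight of ten: this step lies inside that span. Take the barrier at B3LYP-D3(BJ)/def2-SVP of a next step computed alike and add the median of its class; the barrier at B3LYP-D3(BJ)/def2-TZVP should lie within 0.5 kcal/mol of that: it held in eight of ten or more of these steps. For this step the sum of 3.3 kcal/mol and the median is 4.0 kcal/mol; the barrier at B3LYP-D3(BJ)/def2-TZVP is 4.1 kcal/mol, 0.1 kcal/mol away, within the allowance; without the median the distance is 0.8 kcal/mol. The 37 steps counted include this step.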